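`C[B:3](C)[C@@H:6]1[CH:8]=[CH:4][CH:1]=[C:7]1c1cccc(F)c1>>C[B:3](C)[C@H:8]1[CH:6]=[C:7](c2cccc(F)c2)[CH:1]=[CH:4]1`

`C[B:3](C)[C@H:6]1[CH:8]=[CH:4][CH:1]=[C:7]1C1CC1>>C[B:3](C)[C@@H:8]1[CH:6]=[C:7](C2CC2)[CH:1]=[CH:4]1`

One class holds both reactions shown: taken from left to right as drawn, either one is a [1,5]-sigmatropic shift of a boryl group around a cyclopentadiene ring.

One group separates the two reactions: C7 carries a 3-fluorophenyl ring in the 3-fluorophenyl member and a cyclopropyl ring in the cyclopropyl member. On the left-hand side of each reaction stands a five-membered carbon ring, with C6, C8, C4, C1 and C7 in that order around it. C6 is the saturated ring carbon and holds the dimethylboryl group through B3, and the ring's double bonds are C8-C4 and C1-C7. On the right-hand side stands an isomer in which C8 is the saturated ring carbon and holds the dimethylboryl group. B3-C8 forms and B3-C6 breaks. In the ring, C6-C7 rises to a double bond and C4-C1 rises to a double bond, while C8-C4 drops to a single bond and C1-C7 drops to a single bond. The changed group stands on C7 on both sides, and C7 is itself an atom whose bonds change, as the end of C6-C7 and of C1-C7. On the left-hand side, C7 is the direct neighbour of the boron-bearing carbon C6. On the right-hand side, C6 lies between C7 and the boron-bearing carbon C8.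

Either member's reaction energy is a difference between the reactant and the product, each at its lowest located minimum: right-hand side less left-hand side; neither the kind of energy nor the medium changes: each number is an electronic reaction energy in the gas phase; a difference of 1.0 kcal/mol or less is too close to call; above that, the lower reaction energy is the more negative or less positive one; the four numbers rest on the structures optimised at B3LYP-D3(BJ)/def2-SVP.

At B3LYP/def2-SVP, 1.2 kcal/mol is computed as the reaction energy of the 3-fluorophenyl member, -0.2 kcal/mol as that of the cyclopropyl member: a difference of 1.4 kcal/mol, and the cyclopropyl member lies lower.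

At B3LYP-D3(BJ)/def2-SVP the reaction energy of the 3-fluorophenyl member is 2.6 kcal/mol and that of the cyclopropyl member 1.1 kcal/mol, so that the cyclopropyl member lies 1.5 kcal/mol lower.

The difference, the cyclopropyl member's reaction energy less the 3-fluorophenyl member's, is what a formal exchange would cost or give: the cyclopropyl member's reaction forwards together with the 3-fluorophenyl member's backwards.

From B3LYP/def2-SVP to B3LYP-D3(BJ)/def2-SVP, +1.4 kcal/mol is the shift of the 3-fluorophenyl member's reaction energy and +1.3 kcal/mol that of the cyclopropyl member's: the difference goes from -1.4 kcal/mol to -1.5 kcal/mol, a change of 0.1 kcal/mol.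

For 71 pairs from 53 reactions of the class, the median sizes are 1.2 kcal/mol for the shift of a reaction energy and 0.5 kcal/mol for the change of a difference; in eight pairs out of ten the change stays at 0.9 kcal/mol or less; of 41 pairs with a lower member at B3LYP/def2-SVP, that member is still the lower at B3LYP-D3(BJ)/def2-SVP in 36, the other one in none, and the call is too close in 5; this pair is part of that count.

If a further pair from the class is to be judged, no correction is applied: the difference at B3LYP/def2-SVP is taken over at B3LYP-D3(BJ)/def2-SVP, and eight times out of ten that misses by 0.9 kcal/mol or less; the lower member stays the lower in 36 of 41 pairs that can be ranked; one reaction energy alone shifts by 1.2 kcal/mol in the median, at least double the 0.5 kcal/mol of a difference; the counts compare one setting with the other and give no verdict on either level.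

This pair: a change of 0.1 kcal/mol in the difference, within the 0.9 kcal/mol that covers eight pairs in ten; at B3LYP/def2-SVP as at B3LYP-D3(BJ)/def2-SVP, the lower reaction energy belongs to the cyclopropyl member.

How often such an estimate holds was counted on some computed cases of the class; for further cases it may hold less often.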